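The groups on and next to the reacting atoms can be read off the reaction as drawn: `O=c1o[c:1](C(F)(F)F)[cH:6][cH:9][cH:5]1.CS[C:3]#[CH:2]>>CS[C:3]1=[CH:2][C@@:1]2(C(F)(F)F)OC(=O)[C@@H:5]1[CH:9]=[CH:6]2`. As drawn, from left to right, this step is a Diels-Alder reaction of a 2-pyrone with an alkyne. The pyrone has a ring of six atoms: the ring oxygen, the carbonyl carbon and the carbon chain C1, C6, C9, C5. C1 carries the trifluoromethyl group and is bonded to the ring oxygen. C5, at the other end of the chain, carries one hydrogen and is bonded to the carbonyl carbon. C6 and C9 each carry one hydrogen. In the alkyne, C3 carries the methylsulfanyl group, attached through sulfur, and C2 carries one hydrogen. Two bonds form, each joining a pyrone carbon to an alkyne carbon: C5-C3 joins the carbon next to the carbonyl group to the sulfur-bearing carbon, and C1-C2 joins the carbon with the trifluoromethyl group to the carbon with the hydrogen. In the pyrone part, C5-C9 drops to a single bond, C6-C1 drops to a single bond, and C9-C6 rises to a double bond. C3-C2 is a triple bond in the alkyne and a double bond in the product. The product is bicyclic, with C1 and C5 as bridgeheads linked by three bridges: C2 and C3; C6 and C9; and the ring oxygen with the carbonyl carbon. A barrier is counted from the separated molecules; a solvent model enters by single points alone, on the geometries optimised in the gas phase; barriers are told in electronic energy, at B3LYP-D3(BJ)/def2-SVP. From the gas phase to a conductor-like polarizable continuum model of acetonitrile this step's barrier goes from 14.4 kcal/mol to 15.2 kcal/mol, and the shift is +0.8 kcal/mol. Across the 389 steps counted in this class, the barrier shifts by a median of +1.3 kcal/mol, in eight of ten steps by +0.4 kcal/mol to +2.2 kcal/mol; this step belongs to those counted and lies within that span. When a further step of the class is taken up, the estimate of the barrier in the conductor-like model of acetonitrile is the value in the gas phase plus 1.3 kcal/mol; the margin on that is 0.9 kcal/mol, the farthest that the span runs from its median; no error of a continuum model is in that margin, only the spread of the shift; with 0.9 kcal/mol of margin on 1.3 kcal/mol, eight cases of ten share the sign of the shift, while its size runs from +0.4 kcal/mol to +2.2 kcal/mol. This step's barrier by the rule is 14.4 kcal/mol plus 1.3 kcal/mol, which is 15.7 kcal/mol, while the conductor-like model of acetonitrile gives 15.2 kcal/mol, and that leaves 0.5 kcal/mol, inside the margin; the barrier in the gas phase, left as it is, lies 0.8 kcal/mol from the value computed in the conductor-like model of acetonitrile. With the geometries unchanged, a better level, ωB97M-V/def2-TZVP, gives this step a gas-phase barrier of 21.9 kcal/mol.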